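How high is the barrier to turning the benzene ring past the fused ring system in these compounds? That is what I want from these notes, and the drawings come first. Here is molecule A: `C(/c1ccccc1)=C\C(/C=C/[c:8]1nc2[n:3]([c:6]1-[c:2]1[c:1]([O:7]C)cc(c(OC)[cH:4]1)OC)[cH:5]ccc2)=O`. And here is molecule B: `c1(OC)c[c:10]([c:12](-[c:13]2[c:11](/[CH:14]=C/C(=O)/C=C/c3ccccc3)nc3ccc[cH:9][n:17]23)[c:16]([O:15]C)c1)OC`. Each shows the passage of two joined aromatic rings through a common plane. In both drawings a benzene ring with methoxy groups sits on a carbon of a fused bicyclic system with a nitrogen at the ring fusion. In both, the neighbouring carbon of that system carries the same chain: an alkene, a ketone carbonyl, a second alkene, then a phenyl ring. The fused half of the axis therefore reads alike in the two, and the benzene half is where they part. Energies and coordinates were computed with a neural network potential, OrbMol v2.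

Take the first drawing and walk around the axis. Of the four atoms beside the axis of molecule A, C1 bears a methoxy group, C4 bears a hydrogen, C8 bears an alkene or imine carbon and N3 belongs to a fused ring. At the top of the barrier C1 of molecule A faces N3 and C4 faces C8. The twist about C2-C6 of molecule A moves from about 55° through 4° at the top of the barrier to about 55°. C1-O7 of molecule A turns as well on the way. On the edge where C1 of molecule A faces N3, the closest contact at the top of the barrier is O7···H5 at 1.93 Å. Now the energies, with one convention to keep in mind. Barriers start from the starting minimum, as gas-phase electronic energy. The computation gives a barrier of 16.6 kcal/mol for molecule A. Each barrier comes from one starting conformer only. End minus start of molecule A comes to 0.2 kcal/mol, and the two count as level.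

On to the second drawing, walking around its axis in the same way. Around C12-C13 of molecule B, C11 bears an alkene or imine carbon, N17 belongs to a fused ring, C16 bears a methoxy group and C10 bears a methoxy group. In the flat form of molecule B C16 lines up with N17, and C10 with C11. In the starting form the angle between the two ring planes of molecule B is about 60°, at the top of the barrier 4°, in the final form about 65°. The group joined through C11-C14 of molecule B turns as well. Where C16 of molecule B passes N17, the nearest approach is O15···H9 at 2.00 Å. The energy profile here has a 30.1 kcal/mol barrier for molecule B. The step of molecule B ends 1.1 kcal/mol above its start.

Now put the two side by side. How far apart do the two barriers sit? The barrier of molecule B is 13.5 kcal/mol higher than that of molecule A. Keep the drawings in view when reading that gap: in molecule A two methoxy groups sit on adjacent carbons along the far edge of the benzene ring, whereas in molecule B a single methoxy group sits straight across the ring from C12. These molecules differ in more than the groups next to the axis. A note on what this count covers, for when I come back to these. A single transition state was computed per molecule, and more may exist. Both numbers also come from the one source named at the start, and that source has a reference level of its own. The potential approximates ωB97M-V with def2-TZVPD.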